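`C[C:5](C)(C)[N+:2](N[O-:4])=[O:9]`

A tert-butyl group, with C5 as its quaternary carbon, sits on N2 of the reactant, and N2 also carries O9 and a nitrogen that bears one hydrogen and the anionic oxygen O4; the reaction as drawn is `C[C:5](C)(C)[N+:2](N[O-:4])=[O:9]>>C[C:5](C)(C)[O:4]N[N:2]=[O:9]`. In this step a carbon-oxygen bond forms and a carbon-nitrogen bond breaks; the steps of its class, steps that start from one molecule, taken from a public data set and computed anew, all share this pattern of bonds between the same elements. The sorting looks at the changing bonds and at which of them share an atom, at nothing beyond in the molecule; the members hold up to 10 non-hydrogen atoms.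

The reactant is an open-chain molecule, neutral overall, with two formal charges: N2 is drawn with a positive charge and O4 with a negative charge. These two charged atoms stand at the ends of a three-atom chain, with the central nitrogen between them. C5 carries three methyl groups and no hydrogen, and its one bond to an atom other than carbon in the reactant is C5-N2. O9 is a terminal oxygen, joined to N2 by a double bond. The path through the bonds from C5 to O4 runs over N2 and the central nitrogen, so two atoms separate them in the reactant. In the step, C5-N2 breaks and C5-O4 forms. The new bond gives the product `C[C:5](C)(C)[O:4]N[N:2]=[O:9]` a tert-butoxy group on the central nitrogen; O4 is now neutral with two single bonds, and N2, also neutral, bears the central nitrogen and O9.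

Counted from the minimum at the reactant end of the path: electronic energies, gas phase, geometries from B3LYP-D3(BJ)/def2-SVP throughout. From M06-2X/def2-TZVP to ωB97M-V/def2-TZVP this step's barrier goes from 50.0 kcal/mol to 47.1 kcal/mol: by -2.9 kcal/mol. Its class, 145 steps computed alike, has a median of -2.1 kcal/mol for that change, with eight of ten from -3.2 kcal/mol to +0.1 kcal/mol: this step lies inside that span. Here the allowance outweighs the class's median move, -2.1 kcal/mol; take the barrier at M06-2X/def2-TZVP of a next step computed alike and add the median of its class; the barrier at ωB97M-V/def2-TZVP should lie within 2.2 kcal/mol of that: the sum lay that near in eight of ten or more of the steps counted. Taken as it is, this step's barrier at M06-2X/def2-TZVP misses the one at ωB97M-V/def2-TZVP by 2.9 kcal/mol; adding the median gives 47.9 kcal/mol and leaves 0.8 kcal/mol: within the allowance. This step belongs to the 145 steps counted.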